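As drawn in `O=[c:2]1[o:8][c:3](-c2ccc(-c3cc(F)cc(F)c3)o2)[n:6][s:9]1>>O=[C:2]=[O:8].Fc1cc(F)cc(-c2ccc([C:3]#[N+:6][S-:9])o2)c1`, two of the reacting atoms carry a group outside the ring: C3 bears a furan ring, joined through a furan carbon that is itself bonded to the furan oxygen, and C2 bears an exocyclic oxygen as a carbonyl group. O8, N6 and S9 bear no substituent, each being bonded to its two ring neighbours alone. The other carbon beside the furan oxygen carries a phenyl ring, and that phenyl ring has a fluorine atom at each of its two meta positions; neither fluorine atom is bonded to a reacting atom. The step drawn here, read from left to right, is a loss of carbon dioxide from a 1,3,4-oxathiazol-2-one to a nitrile sulfide.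

The reactant `O=[c:2]1[o:8][c:3](-c2ccc(-c3cc(F)cc(F)c3)o2)[n:6][s:9]1` is one neutral molecule with three rings linked in a row: a five-membered heterocycle, the furan and the fluorinated phenyl ring. The heterocycle holds two carbons, one oxygen, one nitrogen and one sulfur. Going round it from the carbonyl carbon, the sequence is C2, O8, C3, N6, S9 and back to C2. Two bonds of that ring are cut: C3-O8 breaks, and S9-C2 breaks. No bond forms between atoms that are unbonded in the reactant. The two cuts divide the ring atoms into two sets. C2 departs with O8 and the exocyclic oxygen as carbon dioxide `O=[C:2]=[O:8]`, in which C2-O8 rises to a double bond. O8, bonded to two ring carbons in the reactant, ends on C2 alone. C3, N6 and S9 remain in the second product `Fc1cc(F)cc(-c2ccc([C:3]#[N+:6][S-:9])o2)c1`, attached to the furan. There C3-N6 is drawn as a triple bond, and the nitrogen keeps its link to the sulfur. C3 has two neighbours in this product, N6 and the furan carbon, and S9 has N6 as its one neighbour. N6 carries a formal positive charge and S9 a formal negative charge, whereas the reactant and carbon dioxide are drawn with no formal charges. The furan, the phenyl ring and both fluorine atoms pass through the step with their drawn bonds unchanged. The four bonds that change all lie within the heterocycle of the reactant, and one molecule on the left becomes two on the right.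

A bond's progress is the share made of its change in Wiberg bond order from end to end of the path; the energies, electronic, in the gas phase, at B3LYP-D3(BJ)/def2-SVP, count from the minimum at the reactant end of the path. This step's barrier is 35.4 kcal/mol and its reaction energy +7.7 kcal/mol. The saddle point has C3-O8 at 2.02 Å (bond order 0.28) and S9-C2 at 2.23 Å (bond order 0.50). At the saddle point the two breaking bonds have come 62% of their way on the mean; its class, 44 steps computed alike, has a median of 62%, with eight of ten from 61% to 63%: this step lies at that median. Of these steps the half with a reaction energy of +8.6 kcal/mol or under has its saddle points at a median of 62%, the other half at 62%: within a point of each other: in this class the two halves do not part; this step is of the less uphill half. Beside two other classes computed alike, from the most downhill on, each with its median reaction energy and the median of how far the bonds have come at its saddle points: 158 steps of the kind a 1,3-dipolar cycloaddition of an azimine to an alkyne: -51.5 kcal/mol, 30%; 37 steps of the kind a transfer of two hydrogens from formic acid to an imine, drawn as one step: -17.3 kcal/mol, 50%; this step's own class, 44 steps: +8.6 kcal/mol, 62%. Of every 100 steps of this step's class 100 have the bond in C3-O8's place further along at the saddle point, 0 the one in S9-C2's place, and in 0 the two are level or no call can be made; in this step C3-O8 is the further along. On a next step of this step's class allow for one point to either side of the class's median: eight of ten or more of its steps lie within that. On the same geometries the more reliable ωB97M-V/def2-TZVP gives this step a barrier of 43.9 kcal/mol and a reaction energy of +18.0 kcal/mol. At ωB97M-V/def2-TZVP the median reaction energy for this step's class would be about +18 kcal/mol in place of +8.6 kcal/mol.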